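`CC[CH2:4]/[CH:9]=[CH:7]\[CH:11]=[CH:3]/[C:8](C(=O)OC)=[CH2:5]`

Look at the two ends of this chain, and tell me what you see. At one end, C4 carries an ethyl group and two hydrogens, and one of those hydrogens is H4. At the other end, C5 is a methylene end doubly bonded to C8, and C8 bears the ester group. Between them you find C9, C7, C11 and C3, with C9-C7 and C11-C3 drawn double. Now write out the step: `CC[CH2:4]/[CH:9]=[CH:7]\[CH:11]=[CH:3]/[C:8](C(=O)OC)=[CH2:5]>>CC\[CH:4]=[CH:9]/[CH:7]=[CH:11]\[CH:3]=[C:8](\C(=O)OC)[CH3:5]`.

As drawn, from left to right, this step is a [1,7]-sigmatropic hydrogen shift.

What has to change? You can read it off the drawing: the H4-C4 bond breaks and the H4-C5 bond forms, so C5 becomes a methyl group on C8. On the product side, C4-C9, C7-C11 and C3-C8 are drawn double, while C9-C7, C11-C3 and C8-C5 are drawn single.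

Where do the structures come from? The saddle point and the minima on both sides were optimised at B3LYP-D3(BJ)/def2-SVP in the gas phase, and every other level you will meet today is a single point on those geometries. So you have two questions. How high is the barrier at the geometry's own level, and how far does that number differ from level to level?

Unless something else is named, an energy here is an electronic energy at B3LYP-D3(BJ)/def2-SVP in the gas phase, and a barrier is counted from the reactant at its lowest located minimum.

For this hydrogen shift, the calculation finds a barrier in electronic energy above the reactant at its lowest located minimum at B3LYP-D3(BJ)/def2-SVP in the gas phase that comes to 13.7 kcal/mol. Across the whole step it gives a reaction energy of -9.3 kcal/mol in electronic energy between the separate, relaxed molecules of the two sides at B3LYP-D3(BJ)/def2-SVP in the gas phase.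

Start with the functional. Keep the basis set, take the dispersion term off, and you have B3LYP/def2-SVP. The step then shows a barrier in electronic energy above the reactant at its lowest located minimum at B3LYP/def2-SVP//B3LYP-D3(BJ)/def2-SVP in the gas phase that comes to 15.9 kcal/mol. Beside that barrier stands a reaction energy of -13.0 kcal/mol in electronic energy between the separate, relaxed molecules of the two sides at B3LYP/def2-SVP//B3LYP-D3(BJ)/def2-SVP in the gas phase. At B3LYP-D3(BJ)/def2-SVP, in electronic energy, the D3(BJ) dispersion term lowers the barrier, counted from the reactant at its lowest located minimum, by 2.1 kcal/mol.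

Now the basis set. What do you get when the dispersion term is back and the basis set is exchanged? One answer is a barrier in electronic energy above the reactant at its lowest located minimum at B3LYP-D3(BJ)/6-31G(d)//B3LYP-D3(BJ)/def2-SVP in the gas phase that comes to 15.1 kcal/mol. With it comes a reaction energy of -9.4 kcal/mol in electronic energy between the separate, relaxed molecules of the two sides at B3LYP-D3(BJ)/6-31G(d)//B3LYP-D3(BJ)/def2-SVP in the gas phase. In electronic energy in the gas phase, the change from B3LYP-D3(BJ)/def2-SVP to B3LYP-D3(BJ)/6-31G(d)//B3LYP-D3(BJ)/def2-SVP raises the barrier, counted from the reactant at its lowest located minimum, by 1.4 kcal/mol.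

And the remaining basis set? Here the calculation arrives at a barrier in electronic energy above the reactant at its lowest located minimum at B3LYP-D3(BJ)/def2-TZVP//B3LYP-D3(BJ)/def2-SVP in the gas phase that comes to 16.2 kcal/mol. Next to it you have a reaction energy of -9.3 kcal/mol in electronic energy between the separate, relaxed molecules of the two sides at B3LYP-D3(BJ)/def2-TZVP//B3LYP-D3(BJ)/def2-SVP in the gas phase. In electronic energy in the gas phase, the change from B3LYP-D3(BJ)/def2-SVP to B3LYP-D3(BJ)/def2-TZVP//B3LYP-D3(BJ)/def2-SVP raises the barrier, counted from the reactant at its lowest located minimum, by 2.5 kcal/mol.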